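Two bonds to make in `C[N:9]=[N+:3]=[N-:2].c1ccc(C[C:1]#[CH:7])nc1>>C[n:9]1[n:3][n:2][c:1](Cc2ccccn2)[cH:7]1`: N9-C7 forms at the end carbon of the alkyne, N2-C1 forms at its inner carbon, and no bond breaks outright. The azide partner is methyl azide. A methyl group sits on N9, N9 is double-bonded to N3, which carries the formal plus charge, and N3 is double-bonded to N2, the terminal nitrogen, which carries the formal minus charge. The other partner is a terminal alkyne. C7 is its end carbon and bears one hydrogen. C1 is its inner carbon and bears a methylene group, and that methylene group links it to a pyridine ring, at the ring carbon next to the ring nitrogen. The pyridine ring stands one atom away from C1. New in the product is a five-membered ring made of N9, N3, N2, C1 and C7, and the triple bond between C7 and C1 has become a ring bond. In that ring, N2 and N3 bear no substituent, N9 bears the methyl group, C1 the methylene group and C7 its one hydrogen.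

We have computed 37 reactions of this reaction's class ourselves and counted them into a card (a summary in numbers, counted over reactions of one class); as drawn, each of them is a 1,3-dipolar cycloaddition of an azide to an alkyne; they all pair an azide with a terminal alkyne; where a reaction has more than one path, the card counts the one that bonds the substituted carbon of the alkyne to the terminal nitrogen of the azide. From one of the card's reactions to the next the group on the azide's nitrogen and the group on the methylene carbon beside a terminal triple bond change; nothing else that is drawn differs among them. All energies here are electronic, at ωB97M-V/def2-TZVP//B3LYP-D3(BJ)/def2-SVP in the gas phase, and a barrier is measured from the separated molecules. On the card the middle eight tenths of the barriers run from 17.6 kcal/mol to 20.5 kcal/mol, around a median of 19.4 kcal/mol. For a member left out, the estimate by the others' median lies 0.8 kcal/mol from its calculated barrier on the mean; it comes within two kcal/mol for 89% of the members. The other members' median gives this reaction 19.4 kcal/mol. This reaction's own calculation finds a barrier of 20.4 kcal/mol. Against the card's middle eight tenths this barrier lies at the span's upper edge, within 0.1 kcal/mol of that end. By 1.0 kcal/mol the estimate is too low: a miss about as large as the card's mean error, 0.8 kcal/mol. At the saddle point, N9-C7 spans 2.15 Å to 2.21 Å over the card's middle eight tenths, is estimated at 2.18 Å and calculated at 2.16 Å; N2-C1 spans 2.17 Å to 2.24 Å over the card's middle eight tenths, is estimated at 2.20 Å and calculated at 2.21 Å. In the calculation N2-C1 is the longer of the two forming bonds; the estimate has them equally long to within 0.03 Å.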